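`O[c:6]1[cH:5][n:1][nH][c:2]1O`

Bonds to start with. C2-N1 forms. That is the only new bond, and nothing breaks outright. I write the step down to keep the labels straight: `O[c:6]1[cH:5][n:1][nH][c:2]1O>>O[C:6]1=[CH:5][N:1]2N[C@:2]21O`.

Now I read the reactant, `O[c:6]1[cH:5][n:1][nH][c:2]1O`. It is a five-membered ring with two adjacent nitrogens. One nitrogen carries a hydrogen. The other is N1. C2 sits next to the nitrogen that carries the hydrogen, and C2 bears a hydroxyl group. C6 is bonded to C2 and bears the second hydroxyl group. C5 carries a hydrogen and links C6 to N1.

So N1 and C2 are both bonded to the same nitrogen. Joining them closes a small ring across the big one. At the saddle point N1 and C2 form a ring of three atoms with that nitrogen, a spectator, while the changing bonds make a larger ring through N1, C5, C6 and C2.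

What else must shift? In the product, `O[C:6]1=[CH:5][N:1]2N[C@@:2]12O`, C2 has four single bonds. C2-C6 drops to a single bond. C6-C5 rises to a double bond. C5-N1 drops to a single bond. N1 now holds three single bonds. The product is bicyclic, with N1 and C2 shared by both rings. C2 has become a stereocentre.

Good. The bookkeeping is done. Now the energy questions. How high is the climb to the saddle point? How much does that number move when the level changes?

I need a convention before any number: barriers are counted from the minimum at the reactant end of the path; unless something else is named they are given in electronic energy, in the gas phase, at B3LYP-D3(BJ)/def2-SVP. The saddle point and the two minima were optimised at that level. Every other level is a single point on those geometries.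

I start with the geometry's own level, where the calculation finds a barrier of 97.0 kcal/mol in electronic energy above the minimum at the reactant end of the path at B3LYP-D3(BJ)/def2-SVP in the gas phase. Where does the product end up? The same level yields a 76.7 kcal/mol reaction energy in electronic energy between the minima at the two ends of the path at B3LYP-D3(BJ)/def2-SVP in the gas phase.

Next, the same name minus the dispersion term, same basis set. The climb comes out as a barrier of 96.6 kcal/mol in electronic energy above the minimum at the reactant end of the path at B3LYP/def2-SVP//B3LYP-D3(BJ)/def2-SVP in the gas phase. As for the shift, set against B3LYP-D3(BJ)/def2-SVP, B3LYP/def2-SVP//B3LYP-D3(BJ)/def2-SVP moves the barrier, counted from the minimum at the reactant end of the path, by 0.4 kcal/mol, which counts as about the same, both in electronic energy in the gas phase. Across the step I get a 76.2 kcal/mol reaction energy in electronic energy between the minima at the two ends of the path at B3LYP/def2-SVP//B3LYP-D3(BJ)/def2-SVP in the gas phase.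

Now I move on to the next level by name. Here I read a barrier of 94.5 kcal/mol in electronic energy above the minimum at the reactant end of the path at M06-2X/def2-TZVP//B3LYP-D3(BJ)/def2-SVP in the gas phase. In comparison, set against B3LYP-D3(BJ)/def2-SVP, M06-2X/def2-TZVP//B3LYP-D3(BJ)/def2-SVP lowers the barrier, counted from the minimum at the reactant end of the path, by 2.5 kcal/mol, both in electronic energy in the gas phase. The two ends of the path are separated by a 71.0 kcal/mol reaction energy in electronic energy between the minima at the two ends of the path at M06-2X/def2-TZVP//B3LYP-D3(BJ)/def2-SVP in the gas phase.

One level remains. The saddle point now stands at a barrier of 92.4 kcal/mol in electronic energy above the minimum at the reactant end of the path at ωB97M-V/def2-TZVP//B3LYP-D3(BJ)/def2-SVP in the gas phase. The product side shows a 70.2 kcal/mol reaction energy in electronic energy between the minima at the two ends of the path at ωB97M-V/def2-TZVP//B3LYP-D3(BJ)/def2-SVP in the gas phase. What is the shift this time? Set against B3LYP-D3(BJ)/def2-SVP, ωB97M-V/def2-TZVP//B3LYP-D3(BJ)/def2-SVP lowers the barrier, counted from the minimum at the reactant end of the path, by 4.6 kcal/mol, both in electronic energy in the gas phase.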